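`O=[c:9]1[o:3][n:1][c:6](-[c:5]2ccc(-c3ncco3)nc2)[o:2]1>>O=[C:9]=[O:3].c1coc(-c2cc[c:5]([N:1]=[C:6]=[O:2])cn2)n1`

`COc1ccc(-c2cc[c:5](-[c:6]3[n:1][o:3][c:9](=O)[o:2]3)cn2)cc1>>COc1ccc(-c2cc[c:5]([N:1]=[C:6]=[O:2])cn2)cc1.O=[C:9]=[O:3]`

Taken from left to right as drawn, the one reaction is a loss of carbon dioxide from a dioxazolone to an isocyanate (the Lossen type) and so is the other.

The oxazol-2-yl member and the 4-methoxyphenyl member share the same working end. On the left-hand side of each stands one molecule with a five-membered ring of C9, O3, N1, C6 and O2; C9 carries a carbonyl oxygen outside the ring, and C6 is joined to C5, a carbon of a pyridine ring. On the right-hand side of each stand two molecules: carbon dioxide, built from C9, O3 and that carbonyl oxygen, and an isocyanate, in which the chain of N1, C6 and O2 is attached to C5 through N1. One bond is new on the right: C5-N1 forms. Three are gone: C5-C6 breaks, N1-O3 breaks and C9-O2 breaks, and the five-membered ring no longer exists. C6-O2 rises to a double bond, and O3-C9 rises to a double bond as well. The one change from member to member is the group on the pyridine ring: an oxazole ring, attached through the carbon between its oxygen and nitrogen, in the oxazol-2-yl member, and a benzene ring with a methoxy group para to the attachment in the 4-methoxyphenyl member. That group stands on the ring carbon para to C5, next to the pyridine nitrogen. On the left-hand side it is neither on an atom whose bonds change nor next to one. The same goes for the right-hand side, where C5 carries N1 in place of C6.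

Neither the kind of energy nor the level changes: each number is an electronic reaction energy at B3LYP-D3(BJ)/def2-SVP; lower means more negative or less positive, and a lower member is named only where the two differ by more than 1.0 kcal/mol; the same structures, those optimised in the gas phase, are used in both media; for both members the reaction energy is taken between the separate, relaxed molecules of the two sides, right-hand side less left-hand side.

The oxazol-2-yl member has a reaction energy of -42.0 kcal/mol in the gas phase, the 4-methoxyphenyl member one of -40.7 kcal/mol: a difference of 1.3 kcal/mol, and the oxazol-2-yl member lies lower.

In a conductor-like polarizable continuum model of acetonitrile, -41.4 kcal/mol is computed as the reaction energy of the oxazol-2-yl member, -40.0 kcal/mol as that of the 4-methoxyphenyl member; the two differ by 1.4 kcal/mol, with the oxazol-2-yl member the lower.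

Subtracting the oxazol-2-yl member's reaction energy from the 4-methoxyphenyl member's gives the energy of a formal exchange: the 4-methoxyphenyl member's reaction forwards, the oxazol-2-yl member's backwards.

The shifts from the gas phase to the conductor-like model of acetonitrile are +0.6 kcal/mol (the oxazol-2-yl member) and +0.7 kcal/mol (the 4-methoxyphenyl member); the difference reads +1.3 kcal/mol in the gas phase and +1.4 kcal/mol in the conductor-like model of acetonitrile and so changes by 0.1 kcal/mol.

In this class, where 269 pairs of 190 reactions are counted, a reaction energy shifts by 1.1 kcal/mol in the median, a difference by 0.2 kcal/mol (sizes only); eight in ten differences change by 0.5 kcal/mol at most; ranking is possible in the gas phase for 104 pairs: in the conductor-like model of acetonitrile the ranking comes out the same in 96, opposite in none, too close to call in 8; this pair is part of that count.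

Looking ahead to the next pair of this class, the difference in the conductor-like model of acetonitrile can be put equal to the one in the gas phase, a rule that is off by 0.5 kcal/mol or less eight times out of ten; of the 104 ranked pairs the ranking survives in 96; single reaction energies are shifted at least twice as much, 1.1 kcal/mol against 0.2 kcal/mol in the median; the accuracy of the continuum model is not what these counts test.

For this pair the rule is off by 0.1 kcal/mol, a miss within the 0.5 kcal/mol that covers eight pairs in ten; the oxazol-2-yl member stays the lower member, in the gas phase and in the conductor-like model of acetonitrile.

How often such an estimate holds was counted on some computed cases of the class; for further cases it may hold less often.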